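Bonds to make and break, by label, from `C=C/[CH:1]=[N+:5](/C)[CH2-:9].c1ccc([C:8]#[CH:7])nc1>>C=C[C@H:1]1[N:5](C)[CH2:9][CH:7]=[C:8]1c1ccccn1`: C1-C8 and C9-C7 form. As drawn, from left to right, this step is a 1,3-dipolar cycloaddition of an azomethine ylide to an alkyne. C1-N5 drops to a single bond and C8-C7 drops to a double bond; no bond breaks outright. On the left, `C=C/[CH:1]=[N+:5](\[CH2-:9])C` has C1 carrying a vinyl group and one hydrogen, doubly bonded to N5. N5 holds the positive formal charge and a methyl group, and its single bond runs to C9, a methylene end with the negative formal charge. The partner `[CH:7]#[C:8]c1ccccn1` is a terminal alkyne: C7 bears one hydrogen, and C8 bears a pyridine ring, attached through the ring carbon next to the ring nitrogen. On the right, `C=C[C@@H:1]1[C:8](c2ccccn2)=[CH:7][CH2:9][N:5]1C` is one neutral molecule with a five-membered ring of C1, C8, C7, C9 and N5, one nitrogen among four carbons. C1 is now a stereocentre, drawn as one configuration, with the vinyl group, a hydrogen, N5 and C8 around it. C9 is a methylene between N5 and C7. The ring's one carbon-carbon double bond is C8-C7, with a hydrogen on C7 and the pyridine ring on C8.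

Electronic energies in the gas phase are used throughout; a reaction energy is the difference between the separate, relaxed molecules of the two sides; the geometries come from B3LYP-D3(BJ)/def2-SVP and stay the same at both levels. The reaction energy of this step is -72.5 kcal/mol at B3LYP/def2-SVP, -81.1 kcal/mol at B3LYP-D3(BJ)/def2-SVP: a shift of -8.6 kcal/mol. Over 482 counted steps of this class, the shift has a median of -7.4 kcal/mol, eight of ten from -9.2 kcal/mol to -6.0 kcal/mol; this step, one of those counted, lies inside that span. With a further step of this class in hand, take 7.4 kcal/mol off its reaction energy at B3LYP/def2-SVP to estimate the one at B3LYP-D3(BJ)/def2-SVP, usually to within 1.8 kcal/mol, that span's farthest reach from its median; such a margin covers the move from one level to the other and says nothing of the error left at the second. Worked on this step, -72.5 kcal/mol less 7.4 kcal/mol makes -79.9 kcal/mol, where B3LYP-D3(BJ)/def2-SVP gives -81.1 kcal/mol, a gap of 1.2 kcal/mol, inside the margin.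

How often such an estimate holds was counted on some computed cases of the class; for further cases it may hold less often.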